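Two bonds have to break in `C[C:5]1=[C:3](c2ccccc2Cl)[C@H:1]2CC[C@@H:8]1[C:4]2=[O:7]>>C[C:5]1=[CH:8]CC[CH:1]=[C:3]1c1ccccc1Cl.[C-:4]#[O+:7]`: C1-C4 and C8-C4. And what has to be made? No bond forms between atoms that were unbonded; every other change is a change of order at a pair already joined.

Start at C4. It is the carbonyl carbon, double-bonded to O7, and it is a one-atom bridge joining the bridgeheads C1 and C8. Each bridgehead bears one hydrogen. Two methylene carbons link C1 to C8 on a second path. On the third path, C1 is joined to C3, which bears the chlorophenyl group, C3 is double-bonded to C5, which bears the methyl group, and C5 is joined to C8. The two ends differ, so C1-C4 and C8-C4 are not equivalent as drawn.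

Take C4 away and what is left? C1, C3, C5, C8 and the two methylene carbons stay joined as a six-membered ring. C4 leaves with O7 as carbon monoxide, `[C-:4]#[O+:7]`, and C4-O7 goes from a double bond as drawn to a triple bond.

What happens at C1 and C8, each having lost its bond to C4? C1-C3 rises to a double bond, and C5-C8 rises to a double bond. C3-C5 drops to a single bond. The ring that remains is the diene `C[C:5]1=[CH:8]CC[CH:1]=[C:3]1c1ccccc1Cl`. The chlorophenyl group stays on C3 and the methyl group stays on C5. Does the chlorine take part? It sits on the carbon of the chlorophenyl group next to the one attached to C3, and no bond to it changes. No hydrogen moves either.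

So you have two bonds breaking and four changing order. How high is the saddle point that connects the two sides?

Energies are electronic, at B3LYP-D3(BJ)/def2-SVP; the barrier is counted from the minimum at the reactant end of the path; each number in a solvent rests on single points at the gas-phase geometries and is set against the gas phase; 0.5 kcal/mol or less counts as about the same. For the loss of C4 and O7 from `C[C:5]1=[C:3](c2ccccc2Cl)[C@H:1]2CC[C@@H:8]1[C:4]2=[O:7]`, the calculation gives a barrier of 36.0 kcal/mol in the gas phase. Both breaking bonds end at the same carbon, C4. Acetonitrile raises the barrier by 1.8 kcal/mol in the conductor-like model and raises it by 2.9 kcal/mol in SMD. Besides C1 and C8, the only atom bonded to C4 is O7. Toluene raises the barrier by 1.0 kcal/mol in the conductor-like model and raises it by 2.3 kcal/mol in SMD. In the conductor-like model the barrier comes out 0.8 kcal/mol higher in acetonitrile than in toluene. By charge is meant the IAO charge. The labelled atoms are the bridgeheads C1 and C8, C3 and C5 of the drawn ring double bond, and C4 and O7 of the carbonyl group; at them C1-C4 and C8-C4 break, C1-C3 and C5-C8 rise to double bonds, C3-C5 drops to a single bond, and C4-O7 goes from a double bond as drawn to a triple bond. At the transition state the labelled atoms bear 0.44 e less charge, signs aside, than at the reactant end of the path. In every 100 steps computed alike whose labelled atoms bear over 0.10 e less charge, signs aside, at the transition state, acetonitrile in the conductor-like model lowers the barrier in 31, raises it in 34 and leaves it about the same in 35: this step belongs to the 34 with the higher barrier; in SMD acetonitrile raises this step's barrier.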